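The bonds to be made in `C[C:4]#[N+:6][S-:2].FC(F)(F)[N:7]=[CH2:1]>>C[C:4]1=[N:6][S:2][N:7](C(F)(F)F)[CH2:1]1` are C4-C1 and S2-N7. Nothing has to be broken entirely: C1-N7 drops to a single bond, and C4-N6, drawn triple on the left, is drawn double on the right. C4 carries a methyl group, N6 a formal positive charge and S2 a formal negative charge. C1 is the methylene end of the partner, and N7 bears the trifluoromethyl group. On the right, C4, N6, S2, N7 and C1 make up a five-membered ring, and the formal charges are gone.

The step drawn here, read from left to right, is a 1,3-dipolar cycloaddition of a nitrile sulfide to an imine. This way round is computed here as a rival to the other one; whether partners of these two kinds take it in an experiment is not said here.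

On which structures do the energies rest? The saddle point and the minima on both sides were optimised at B3LYP-D3(BJ)/def2-SVP. Every other level named below is a single point on those optimised structures. Two questions stand open for each level: how high is the barrier, and what is the reaction energy?

Barriers are counted from the separated molecules; unless something else is named they are given in electronic energy, in the gas phase, at B3LYP-D3(BJ)/def2-SVP. Begin with the level of the optimisation itself. The step faces a barrier in electronic energy above the separated molecules at B3LYP-D3(BJ)/def2-SVP in the gas phase that comes to 6.2 kcal/mol. For the step from end to end, the calculation has a reaction energy in electronic energy between the separate, relaxed molecules of the two sides at B3LYP-D3(BJ)/def2-SVP in the gas phase that comes to -31.9 kcal/mol.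

What comes from ωB97X-D/def2-SVP, on the same structures? The step now has a barrier in electronic energy above the separated molecules at ωB97X-D/def2-SVP//B3LYP-D3(BJ)/def2-SVP in the gas phase that comes to 10.9 kcal/mol. Its two sides stand at a reaction energy in electronic energy between the separate, relaxed molecules of the two sides at ωB97X-D/def2-SVP//B3LYP-D3(BJ)/def2-SVP in the gas phase that comes to -37.2 kcal/mol. Going from B3LYP-D3(BJ)/def2-SVP to ωB97X-D/def2-SVP//B3LYP-D3(BJ)/def2-SVP, in electronic energy in the gas phase, raises the barrier, counted from the separated molecules, by 4.7 kcal/mol.

The basis set changes in ωB97X-D/def2-TZVP. What are the two energies there? The computed step has a barrier in electronic energy above the separated molecules at ωB97X-D/def2-TZVP//B3LYP-D3(BJ)/def2-SVP in the gas phase that comes to 13.5 kcal/mol. Its two sides stand at a reaction energy in electronic energy between the separate, relaxed molecules of the two sides at ωB97X-D/def2-TZVP//B3LYP-D3(BJ)/def2-SVP in the gas phase that comes to -35.8 kcal/mol. Going from B3LYP-D3(BJ)/def2-SVP to ωB97X-D/def2-TZVP//B3LYP-D3(BJ)/def2-SVP, in electronic energy in the gas phase, raises the barrier, counted from the separated molecules, by 7.3 kcal/mol.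

Then comes ωB97M-V/def2-TZVP, which keeps that basis set and brings a different functional. What does the step look like there? The calculation arrives at a barrier in electronic energy above the separated molecules at ωB97M-V/def2-TZVP//B3LYP-D3(BJ)/def2-SVP in the gas phase that comes to 11.7 kcal/mol. From end to end there stands a reaction energy in electronic energy between the separate, relaxed molecules of the two sides at ωB97M-V/def2-TZVP//B3LYP-D3(BJ)/def2-SVP in the gas phase that comes to -39.9 kcal/mol. Going from B3LYP-D3(BJ)/def2-SVP to ωB97M-V/def2-TZVP//B3LYP-D3(BJ)/def2-SVP, in electronic energy in the gas phase, raises the barrier, counted from the separated molecules, by 5.5 kcal/mol.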